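`C[C@H:7](c1ccoc1)[OH:4].C1C[C:6](=[O:5])C1`

Notes to self on this pair. Reading the drawing first: C7 bears O4, H7 and a methyl group in both alcohols, and its fourth group is the one that varies. The 3-furyl alcohol is `C[C@@H:7]([OH:4])c1ccoc1`, with the ring bonded straight to C7. The methoxymethyl alcohol is `COC[C@@H:7](C)[OH:4]`, where a methylene carbon stands between C7 and the ether oxygen. The partner in both is `[O:5]=[C:6]1CCC1`, a four-membered ring ketone. Its carbonyl carbon is C6 and its oxygen is O5.

The 3-furyl reaction as drawn: `C[C@H:7](c1ccoc1)[OH:4].C1C[C:6](=[O:5])C1>>C[C:7](c1ccoc1)=[O:4].C1C[CH:6]([OH:5])C1`. H7-C7 breaks and H7-C6 forms, O4-H4 breaks and H4-O5 forms, C7-O4 rises to a double bond, and C6-O5 drops to a single bond. The methoxymethyl reaction has the same bond changes. So the varied group sits on an atom that loses a bond: C7 gives up H7.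

The forecaster reasoned that C7 would carry partial positive charge at the transition state as H7 departs. It reasoned that the 3-furyl ring would delocalize that charge through conjugation and would also conjugate with the new double bond at C7. The forecaster expected the ether oxygen of the methoxymethyl group to pull electron density from C7 with no conjugative path. The forecaster concluded that the 3-furyl member should have the lower barrier. It also guessed a figure for the gap.

The setting, unless another is named: electronic energy, ωB97M-V/def2-TZVP//B3LYP-D3(BJ)/def2-SVP, the gas phase, with a barrier measured from the separated molecules. The blind forecast that the 3-furyl member would have the lower barrier holds: the barrier in electronic energy above the separated molecules at ωB97M-V/def2-TZVP//B3LYP-D3(BJ)/def2-SVP in the gas phase for the methoxymethyl member, 29.7 kcal/mol, is higher than that for the 3-furyl member, 26.9 kcal/mol. On the size of the gap, the blind forecast of 3.0 kcal/mol for the gap by which the 3-furyl member would lie below the other, both barriers taken in electronic energy above the separated molecules at ωB97M-V/def2-TZVP//B3LYP-D3(BJ)/def2-SVP in the gas phase, came out 0.2 kcal/mol too large, which counts as a hit. Stated from one member to the other, the barrier in electronic energy above the separated molecules at ωB97M-V/def2-TZVP//B3LYP-D3(BJ)/def2-SVP in the gas phase of the methoxymethyl member lies 2.8 kcal/mol above that of the 3-furyl member.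

Now the two transition states. By bond order is meant the Wiberg bond order in the IAO basis, at B3LYP-D3(BJ)/def2-SVP. The varied group stands on C7. The next bonds to ask about are H7-C7 and H7-C6. The two members are about the same in the H7-C6 distance, the H7-C7 distance, the share of its change in bond order that H7-C6 has made and the share of its change in bond order that H7-C7 has made, all at the transition state. The 3-furyl saddle point shows lengths of 1.31 Å for H7-C6 and 1.24 Å for H4-O5 and 1.37 Å for H7-C7 and 1.15 Å for O4-H4 at the transition state of the 3-furyl member. The methoxymethyl saddle point shows lengths of 1.32 Å for H7-C6 and 1.20 Å for H4-O5 and 1.34 Å for H7-C7 and 1.19 Å for O4-H4 at the transition state of the methoxymethyl member. H7-C7 and H7-C6 are about equally far along at the transition state of the 3-furyl member.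

That leaves H4, travelling between O4 and O5. Starting with the bond that breaks, O4-H4 at the transition state of the methoxymethyl member, 1.19 Å, is longer than that bond at the transition state of the 3-furyl member, 1.15 Å. For the bond that forms, H4-O5 at the transition state of the methoxymethyl member, 1.20 Å, is shorter than that bond at the transition state of the 3-furyl member, 1.24 Å. Now the same two bonds by bond order: the share of its change in bond order that O4-H4 has made at the transition state of the methoxymethyl member, 51%, is larger than that at the transition state of the 3-furyl member, 45%. On the forming side, the share of its change in bond order that H4-O5 has made at the transition state of the 3-furyl member, 46%, is smaller than that at the transition state of the methoxymethyl member, 52%.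

Within each member: at the transition state of the 3-furyl member, H4-O5 and O4-H4 are about equally far along. For the other member, H7-C6, H4-O5, H7-C7 and O4-H4 are about equally far along at the transition state of the methoxymethyl member. As for position along the path, the transition state is central in both members.

The far end of the step: the products are `CC(=O)c1ccoc1` or `COCC(C)=O`, each with `OC1CCC1`. Here the reaction energy in electronic energy between the separate, relaxed molecules of the two sides at ωB97M-V/def2-TZVP//B3LYP-D3(BJ)/def2-SVP in the gas phase for the 3-furyl member, -2.0 kcal/mol, is lower than that for the methoxymethyl member, 4.0 kcal/mol.

One more line for later, at the geometry's own level: the barrier in electronic energy above the separated molecules at B3LYP-D3(BJ)/def2-SVP in the gas phase for the 3-furyl member, 17.7 kcal/mol, is lower than that for the methoxymethyl member, 20.7 kcal/mol.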